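`CC/[C:3](C)=[S+:7]/[O-:8].FC(F)(F)[C:6]#[CH:2]`

Ring of five atoms where the bonds change: C3, S7 and O8 from one molecule, C6 and C2 from the other. Start with the sulfur partner, `CC/[C:3](C)=[S+:7]/[O-:8]`. It is a three-atom chain: C3 is double-bonded to S7, and S7 carries O8. As drawn, S7 has a formal positive charge and O8 a formal negative one. C3 holds two groups, an ethyl and a methyl. The ethyl group stands trans to O8 and the methyl group cis to it. The other partner, `FC(F)(F)[C:6]#[CH:2]`, is a small molecule with a carbon-carbon triple bond at its end. C6 bears the trifluoromethyl group, and C2 bears a single hydrogen.

Now the reaction, `CC/[C:3](C)=[S+:7]/[O-:8].FC(F)(F)[C:6]#[CH:2]>>CC[C@:3]1(C)[S:7][O:8][CH:2]=[C:6]1C(F)(F)F`. C3-C6 forms, joining the carbon end of the chain to the substituted carbon of the triple bond. O8-C2 forms in the same step, joining the oxygen end of the chain to the terminal carbon. C3-S7 drops to a single bond, and C6-C2 drops to a double bond.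

The product is `CC[C@:3]1(C)[S:7][O:8][CH:2]=[C:6]1C(F)(F)F`, a neutral molecule with a five-membered ring; the formal charges of the sulfur partner are gone. Going round the ring: C3, S7, O8, C2, C6, and back to C3. C3 is now a saturated stereocentre that keeps its ethyl and methyl groups, drawn with one definite configuration. S7 sits in the ring between C3 and O8. C2 keeps its hydrogen and stands next to O8. C6 keeps the trifluoromethyl group, and it is the ring carbon attached to C3.

33 reactions that we have computed ourselves make up a card of this reaction's class: each, as drawn, a 1,3-dipolar cycloaddition of a sulfine (a thiocarbonyl oxide) to an alkyne, each with a path that joins its two ends; all of them are computed here along the path that bonds the substituted carbon of the alkyne to the carbon end of the dipole, and vary in the group trans to the oxygen on the thiocarbonyl S-oxide's methyl-bearing carbon and in the group on the triple bond. At ωB97M-V/def2-TZVP//B3LYP-D3(BJ)/def2-SVP in the gas phase, all energies are electronic; a barrier counts from the separated molecules. From 17.0 kcal/mol to 23.7 kcal/mol run the middle eight tenths of the card's barriers; the median of all is 19.5 kcal/mol. The card's test on itself: each member is left out in turn and given the median of the others; the mean absolute error is 1.9 kcal/mol, and 64% of the estimates lie within two kcal/mol. Left out in its turn, this reaction is given 19.5 kcal/mol. Calculated, the barrier is 18.6 kcal/mol. That lies inside the span of the card's middle eight tenths. At 0.9 kcal/mol too high, the estimate's miss is smaller than the card's mean error of 1.9 kcal/mol. At the saddle point, C3-C6 measures 2.32 Å to 2.54 Å in eight of ten of the card's reactions, 2.41 Å by the card's estimate and 2.41 Å in the calculation; O8-C2 measures 1.90 Å to 2.04 Å in eight of ten of the card's reactions, 1.97 Å by the card's estimate and 1.98 Å in the calculation. As judged by how far its bonds have changed, the saddle point is early.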